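The question: how high is the barrier of the step below, and what does its transition state look like? The forecaster could see the structures, the bonds that change, the level and the medium; it could see no number of the calculation. The reaction is `CO[C:5]1=[C:8](OC)[C@H:7](C(C)C)[C:3]1=O>>CO[C:5](/[C:8](OC)=[CH:7]/C(C)C)=[C:3]=O`. The step drawn here, read from left to right, is an electrocyclic ring opening of a cyclobutenone to a vinylketene.

The reactant is drawn with a four-membered ring. Its ring atoms are C3, C5, C8 and C7. C3 carries the carbonyl oxygen, C5 and C8 each carry a methoxy group and share the ring double bond, and C7 carries a hydrogen and the isopropyl group. Reading the two sides against each other, C3-C7 breaks, C5-C8 drops to a single bond and C8-C7 rises to a double bond. C3-C5 also rises to a double bond, so C3 ends as the central carbon of the ketene, with the oxygen still on it.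

The forecaster reasoned that the lone pairs of the two methoxy oxygens should feed the developing conjugated array and stabilize the partly formed ketene, a premise that is probably mistaken, since an alkoxy group directly on a ketene usually destabilizes it and the C8 methoxy stabilizes the closed ring as a vinylogous ester. On that premise, the forecaster expected these donors to bring the barrier down from that of the unsubstituted ring. The forecaster assumed that C3-C7 would be stretched past a normal single bond at the transition state and would still be short of separation. The forecaster concluded that the transition state would lie midway along the path.

The answer now takes the calculation item by item: the saddle point and its breaking bond, then the energies, then the state of the bonds.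

The saddle point of this step has a single imaginary frequency of 291i cm-1, and the path runs in one stage. The breaking bond is the place to start, with C3-C7 measuring 1.57 Å at the reactant end of the path and C3-C7 measuring 2.24 Å at the transition state. On the length of this bond, the forecast of 2.15 Å for C3-C7 was 0.09 Å too short, which counts as a hit.

The height of the climb comes next. The level is ωB97M-V/def2-TZVP//B3LYP-D3(BJ)/def2-SVP in the gas phase and the energies are given in electronic energy with zero-point energy, unless something else is named; a barrier is counted from the reactant at its lowest located minimum. For the overall step the calculation has a reaction energy of 16.3 kcal/mol in electronic energy with zero-point energy between the separate, relaxed molecules of the two sides at ωB97M-V/def2-TZVP//B3LYP-D3(BJ)/def2-SVP in the gas phase. The ring opening itself faces a barrier of 29.4 kcal/mol in electronic energy with zero-point energy above the reactant at its lowest located minimum at ωB97M-V/def2-TZVP//B3LYP-D3(BJ)/def2-SVP in the gas phase. The blind forecast of 27.0 kcal/mol for the barrier in electronic energy with zero-point energy above the reactant at its lowest located minimum at ωB97M-V/def2-TZVP//B3LYP-D3(BJ)/def2-SVP in the gas phase was 2.4 kcal/mol too low.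

What remains is the look of the transition state, starting from the two atoms of the breaking bond. Charges are IAO charges and bond orders are Wiberg bond orders in the IAO basis, at B3LYP-D3(BJ)/def2-SVP. The carbonyl carbon has 0.33 e on C3 at the reactant end of the path and 0.33 e on C3 at the transition state. At the other end of that bond the calculation shows -0.15 e on C7 at the reactant end of the path and -0.22 e on C7 at the transition state. Around the ring the optimised structure has a C3-C5 bond order of 1.37, a C8-C7 bond order of 1.34 and a C5-C8 bond order of 1.22. The breaking bond shows a C3-C7 bond order of 0.34, and C3-C7 has covered 66% of the way to its product bond order. As to the position of the saddle point along the path, the blind forecast that the transition state would be central does not hold: this is a late transition state.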